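`Cl[C:2]#[N+:6][N-:8]c1ccccc1.CCS(=O)(=O)[C:4]#[N:9]`

We start with the bonds. Two have to be made: C2-N9 forms, and N8-C4 forms. Nothing on the board has to break outright, although C2-N6 and N9-C4 are each drawn as triple bonds on the left and stand inside a ring on the right. Here is the drawing: `Cl[C:2]#[N+:6][N-:8]c1ccccc1.CCS(=O)(=O)[C:4]#[N:9]>>CCS(=O)(=O)[c:4]1[n:8](-c2ccccc2)[n:6][c:2](Cl)[n:9]1`. The step drawn here, read from left to right, is a 1,3-dipolar cycloaddition of a nitrile imine to a cyano group.

Let us read the left side atom by atom. In the first partner C2 carries the chlorine and a triple bond to N6; N6 has a positive formal charge, and N8 next to it has a negative one and carries the phenyl ring. In the second partner C4 carries the ethylsulfonyl group and a triple bond to N9. On the right C2, N9, C4, N8 and N6 stand in a ring of five atoms, and each substituent has stayed on its atom: the chlorine on C2, the ethylsulfonyl group on C4, the phenyl ring on N8. So the new ring joins C2 to N9 and N8 to C4.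

Two conventions go on the board. What follows is electronic energy at B3LYP-D3(BJ)/def2-SVP in the gas phase, with each barrier counted from the complex of the two partners, wherever nothing else is named. The bond orders are of Wiberg's kind, in the IAO basis.

We follow the path now from the reactant end. Where does the transition state lie? The transition state is reached at 30% of the stretch of the path in which the bonds change. Our eyes go to C2 and N9 on one side of the new ring and to N8 and C4 on the other. 30% into the stretch of the path in which the bonds change, the electronic energy at B3LYP-D3(BJ)/def2-SVP in the gas phase stands at 4.0 kcal/mol above the complex of the two partners; C2-N9 is 2.33 Å long (bond order 0.18), N8-C4 is 2.23 Å long (0.21).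

How high is the transition state? The calculation has a 4.0 kcal/mol barrier in electronic energy above the complex of the two partners at B3LYP-D3(BJ)/def2-SVP in the gas phase. Right beside it stands a 6.2 kcal/mol barrier in electronic energy above the complex of the two partners at ωB97M-V/def2-TZVP//B3LYP-D3(BJ)/def2-SVP in the gas phase.

Is this transition state early or late? Early or late is judged here by the bond orders: on average the two forming bonds have come 14% of their way at the transition state (early under 40%, late over 60%), which makes it early; the place on the way, in per cent of the stretch, is a second measure.

Do C2-N9 and N8-C4 change together, or one after the other? Along the path N8-C4 and C2-N9 change together. The path runs in two stages through a single transition state, with no minimum between them.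

Then we look again at C2 and N9, and at N8 and C4. 74% into the stretch of the path in which the bonds change, the electronic energy at B3LYP-D3(BJ)/def2-SVP in the gas phase stands at 22.1 kcal/mol below the complex of the two partners; C2-N9 is 1.74 Å long (bond order 0.82), N8-C4 is 1.72 Å long (0.82). The path goes on beyond the point at 74% of that stretch: the energy there is still 63.0 kcal/mol above the minimum at the product end of the path. The step comes with a reaction energy that comes to -85.1 kcal/mol in electronic energy between the minima at the two ends of the path at B3LYP-D3(BJ)/def2-SVP in the gas phase.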